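The bonds that have to be made and broken are named by the labels in `CC(C)(C)/[N:8]=[CH:5]/[C:2](C)=[C:4](/C)[CH3:6]>>CC(C)(C)[NH:8]/[CH:5]=[C:2](/C)[C:4](C)=[CH2:6]`: H6-C6 breaks and H6-N8 forms. Reading along the reactant, C6 is a methyl carbon on C4, C4 is doubly bonded to C2, C2 carries C5, and C5 is doubly bonded to N8, which bears the tert-butyl group. H6 therefore starts on C6 and ends on N8, with C4, C2 and C5 lying between these two atoms. The drawn product also rewrites the bonds along that chain: C6-C4 rises to a double bond and C2-C5 rises to a double bond, while C4-C2 drops to a single bond and C5-N8 drops to a single bond. The tert-butyl group stays on N8, which now carries the former H6 as well. The step drawn here, read from left to right, is a [1,5] sigmatropic shift of hydrogen from a methyl group, cis to the imine carbon and facing the lone pair of nitrogen, to the nitrogen of a 1-azadiene, giving a dienamine.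

The saddle point and the minima on both sides were optimised at B3LYP-D3(BJ)/def2-SVP, and every other level in this discussion is a single point on those geometries. Two questions are open for this one saddle point. How high is the barrier at each level, and what reaction energy does each level give?

For the energies, the level is B3LYP-D3(BJ)/def2-SVP in the gas phase, the energies are given in electronic energy and a barrier is counted from the reactant at its lowest located minimum, unless something else is named. The geometry's own level yields a barrier of 23.5 kcal/mol at B3LYP-D3(BJ)/def2-SVP in the gas phase, in electronic energy, above the reactant at its lowest located minimum. The single points begin with a barrier of 21.7 kcal/mol at PBE0-D3(BJ)/def2-SVP//B3LYP-D3(BJ)/def2-SVP in the gas phase, in electronic energy, above the reactant at its lowest located minimum. Next comes a barrier of 28.9 kcal/mol at M06-2X/6-31G(d)//B3LYP-D3(BJ)/def2-SVP in the gas phase, in electronic energy, above the reactant at its lowest located minimum. A second basis set with the same method yields a barrier of 27.1 kcal/mol at M06-2X/def2-TZVP//B3LYP-D3(BJ)/def2-SVP in the gas phase, in electronic energy, above the reactant at its lowest located minimum. Another pair of single points opens with a barrier of 24.8 kcal/mol at ωB97X-D/def2-SVP//B3LYP-D3(BJ)/def2-SVP in the gas phase, in electronic energy, above the reactant at its lowest located minimum. It closes with a barrier of 27.5 kcal/mol at ωB97M-V/def2-TZVP//B3LYP-D3(BJ)/def2-SVP in the gas phase, in electronic energy, above the reactant at its lowest located minimum.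

Now the two ends of the path, reactant and product, taken in the same order of levels. The calculation arrives at a reaction energy of 0.7 kcal/mol at B3LYP-D3(BJ)/def2-SVP in the gas phase, in electronic energy, between the reactant and the product, each at its lowest located minimum. The first single point yields a reaction energy of 0.3 kcal/mol at PBE0-D3(BJ)/def2-SVP//B3LYP-D3(BJ)/def2-SVP in the gas phase, in electronic energy, between the reactant and the product, each at its lowest located minimum. Then stands a reaction energy of 3.8 kcal/mol at M06-2X/6-31G(d)//B3LYP-D3(BJ)/def2-SVP in the gas phase, in electronic energy, between the reactant and the product, each at its lowest located minimum. The second basis set with that method yields a reaction energy of -0.1 kcal/mol at M06-2X/def2-TZVP//B3LYP-D3(BJ)/def2-SVP in the gas phase, in electronic energy, between the reactant and the product, each at its lowest located minimum. The remaining pair consists of a reaction energy of 0.4 kcal/mol at ωB97X-D/def2-SVP//B3LYP-D3(BJ)/def2-SVP in the gas phase, in electronic energy, between the reactant and the product, each at its lowest located minimum, and of a reaction energy of 0.8 kcal/mol at ωB97M-V/def2-TZVP//B3LYP-D3(BJ)/def2-SVP in the gas phase, in electronic energy, between the reactant and the product, each at its lowest located minimum.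

How far does each barrier lie from that of the geometry's own level? Taking the single points one at a time, with B3LYP-D3(BJ)/def2-SVP as the reference, PBE0-D3(BJ)/def2-SVP//B3LYP-D3(BJ)/def2-SVP gives a barrier, counted from the reactant at its lowest located minimum, that is 1.8 kcal/mol lower, in electronic energy in the gas phase. For the next, with B3LYP-D3(BJ)/def2-SVP as the reference, M06-2X/6-31G(d)//B3LYP-D3(BJ)/def2-SVP gives a barrier, counted from the reactant at its lowest located minimum, that is 5.4 kcal/mol higher, in electronic energy in the gas phase. The second basis set with that method stands as follows in the same comparison: with B3LYP-D3(BJ)/def2-SVP as the reference, M06-2X/def2-TZVP//B3LYP-D3(BJ)/def2-SVP gives a barrier, counted from the reactant at its lowest located minimum, that is 3.6 kcal/mol higher, in electronic energy in the gas phase. In the remaining pair, with B3LYP-D3(BJ)/def2-SVP as the reference, ωB97X-D/def2-SVP//B3LYP-D3(BJ)/def2-SVP gives a barrier, counted from the reactant at its lowest located minimum, that is 1.3 kcal/mol higher, in electronic energy in the gas phase. Finally, with B3LYP-D3(BJ)/def2-SVP as the reference, ωB97M-V/def2-TZVP//B3LYP-D3(BJ)/def2-SVP gives a barrier, counted from the reactant at its lowest located minimum, that is 4.0 kcal/mol higher, in electronic energy in the gas phase.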